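The exam question: how does the reaction `CC(C)[C:9]1=[CH:6][C@H:2](C)[O:5][C:8](=O)[CH2:4]1>>CC(C)[C:9](/[CH:6]=[CH:2]/C)=[CH2:4].O=[C:8]=[O:5]` run, and how high is its barrier?

Seeing the structures, the forecaster pictured C2-O5 and C4-C8 breaking in one event, with C8 leaving along with both its oxygens.

As drawn, from left to right, this step is a retro-hetero-Diels-Alder loss of carbon dioxide from a 3,6-dihydro-2-pyranone to a diene.

The drawn ring has six atoms. Going round it, C2 carries the methyl group and is bonded to O5, O5 to the carbonyl carbon C8, C8 to the methylene C4 and C4 to C9, and C9 carries the isopropyl group and holds the ring double bond to C6. On the way to the diene `[CH2:4]=[C:9](/[CH:6]=[CH:2]/C)C(C)C` and carbon dioxide `O=[C:8]=[O:5]`, C4-C8 breaks and C2-O5 breaks. C4-C9 rises to a double bond, C6-C2 rises to a double bond, C9-C6 drops to a single bond and O5-C8 rises to a double bond.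

The forecaster reasoned that this loss would be thermally demanding because the ester bonds would be strong and carbon dioxide would be a poorly reactive partner. It reasoned that linear carbon dioxide and a conjugated diene would pay back part of that cost. The forecaster thought that the methyl on C2 would help a little by supporting partial positive character there, and that the isopropyl on C9 would help by supporting the diene. The forecaster concluded on one figure for the barrier. The forecaster reasoned that C2-O5 would go somewhat ahead, because it would be polar and assisted by a secondary allylic carbon. C4-C8 should lag, because it would join the carbonyl carbon to what the forecaster mistook for an unactivated methylene, though C4 is in fact allylic and α to the carbonyl. Each of the two should be stretched to a guessed length of its own. The forecaster judged that the overall enthalpy change would put the transition state centrally on the path.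

Now to the calculation. The level is ωB97M-V/def2-TZVP//B3LYP-D3(BJ)/def2-SVP in the gas phase and the energies are given in enthalpy, unless something else is named; a barrier is counted from the minimum at the reactant end of the path. The optimised structure of the saddle has a single imaginary frequency of 344i cm-1, and the path runs in one stage. For the climb the calculation gives a barrier of 36.8 kcal/mol in enthalpy above the minimum at the reactant end of the path at ωB97M-V/def2-TZVP//B3LYP-D3(BJ)/def2-SVP in the gas phase. The blind forecast of 37.0 kcal/mol for the barrier in enthalpy above the minimum at the reactant end of the path at ωB97M-V/def2-TZVP//B3LYP-D3(BJ)/def2-SVP in the gas phase was 0.2 kcal/mol too high, which counts as a hit. The overall balance of the step is a 1.2 kcal/mol reaction energy in enthalpy between the minima at the two ends of the path at ωB97M-V/def2-TZVP//B3LYP-D3(BJ)/def2-SVP in the gas phase.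

The carbon-carbon bond comes next, and the ring holds C4-C8 at 1.52 Å at the reactant end of the path. Then comes C4-C8 at 1.72 Å at the transition state. The forecast of 2.25 Å for C4-C8 was 0.53 Å too long. For the carbon-oxygen bond the ring holds C2-O5 at 1.44 Å at the reactant end of the path. Then comes C2-O5 at 2.27 Å at the transition state. The forecast of 2.15 Å for C2-O5 was 0.12 Å too short, which counts as a hit.

How far have the bonds come? By bond order is meant the Wiberg bond order in the IAO basis, by charge the IAO charge, at B3LYP-D3(BJ)/def2-SVP. Around the ring stand a C4-C9 bond order of 1.23 at the transition state, a C6-C2 bond order of 1.48 and a C9-C6 bond order of 1.40. The departing unit of carbon dioxide has an O5-C8 bond order of 1.51. For the two bonds that break, the bond order of C4-C8 at the transition state, 0.67, is larger than that of C2-O5, 0.23. In the motion across the saddle, of the stretching of the two breaking bonds in the imaginary mode, C4-C8 makes up 51%. C4-C8 has made 31% of its change in bond order at the transition state, and C2-O5 has made 75% of its change in bond order. The two breaking bonds have made 53% of their change in bond order on average. The blind forecast that the transition state would be central holds: the transition state is central.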